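`C[c:7]1[n:5][n:1][cH:4][n:6][n:8]1.CC/[CH:3]=[CH:10]/C=O>>CC[C@H:3]1[C@@:7]2(C)[N:5]=[N:1][C@H:4]([N:6]=[N:8]2)[C@@H:10]1C=O`

`C[c:7]1[n:5][n:1][cH:4][n:6][n:8]1.CO/[CH:3]=[CH:10]/C=O>>CO[C@H:3]1[C@@:7]2(C)[N:5]=[N:1][C@H:4]([N:6]=[N:8]2)[C@@H:10]1C=O`

The two reactions shown share their class: either one, taken from left to right as drawn, is a Diels-Alder reaction of an azine with an alkene or allene.

The single change between the two structures is the group on C3: the ethyl member carries an ethyl group there, and the methoxy member a methoxy group, bound through its oxygen. On the left-hand side of each reaction stand two separate molecules. One is a six-membered ring of C7, N5, N1, C4, N6 and N8, with a methyl group on C7 and a hydrogen on C4. The other is an open chain with a double bond C3-C10 and an aldehyde group on C10. On the right-hand side of each stands one bicyclic molecule, in which C7 and C4 are the bridgeheads. It has two bonds that the left-hand side lacks, the new bonds C7-C3 and C4-C10, which join the two molecules. No pair of atoms bonded on the left-hand side comes apart. The bonds C3-C10, C7-N5, C7-N8, N1-C4 and N6-C4 each drop to a single bond, and N5-N1 and N8-N6 each rise to a double bond. On the left-hand side the changed group sits on C3, a carbon of the double bond; on the right-hand side it sits on C3 again, now bonded to C7 and C10, so on each side it stands on an atom whose bonds change.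

One definition serves both members: right-hand side less left-hand side, taken between the separate, relaxed molecules of the two sides; the structures of reactants and products were optimised once, in the gas phase, and both media use them; the four reaction energies are electronic energies, computed at B3LYP-D3(BJ)/def2-SVP; which member has the lower, that is the more negative, reaction energy is said only for differences above 1.0 kcal/mol. For the reaction energy in the gas phase the calculation returns -16.6 kcal/mol for the ethyl member and -8.8 kcal/mol for the methoxy member: a difference of 7.8 kcal/mol, and the ethyl member lies lower. In a conductor-like polarizable continuum model of acetonitrile, -14.7 kcal/mol is computed as the reaction energy of the ethyl member, -5.9 kcal/mol as that of the methoxy member; the ethyl member's reaction energy is the lower of the two, by 8.8 kcal/mol. The difference, the methoxy member's reaction energy less the ethyl member's, is what a formal exchange would cost or give: the methoxy member's reaction forwards together with the ethyl member's backwards. The ethyl member's reaction energy shifts by +1.9 kcal/mol between the gas phase and the conductor-like model of acetonitrile; the methoxy member's shifts by +2.9 kcal/mol; the difference was +7.8 kcal/mol and becomes +8.8 kcal/mol: a change of 1.0 kcal/mol. For 319 counted pairs from 277 reactions of the class, this change of medium shifts a reaction energy by 1.5 kcal/mol and the difference within a pair by 0.7 kcal/mol, median sizes; in eight pairs out of ten the difference changes by at most 1.3 kcal/mol; a lower member can be named in the gas phase in 233 pairs: in the conductor-like model of acetonitrile the same member is lower in 207, the other in none, and the call is too close in 26; this pair was itself counted for the class. For a pair of the class that was not counted, no correction is applied: the difference in the gas phase is taken over in the conductor-like model of acetonitrile, and eight times out of ten that misses by 1.3 kcal/mol or less; the ranking is kept in 207 of 233 ranked pairs; single reaction energies are shifted at least twice as much, 1.5 kcal/mol against 0.7 kcal/mol in the median; what is measured is the change of medium, not the error of the continuum model. This pair: a change of 1.0 kcal/mol in the difference, within the 1.3 kcal/mol that covers eight pairs in ten; and the ethyl member keeps the lower reaction energy from the gas phase to the conductor-like model of acetonitrile.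

How often such an estimate holds was counted on some computed cases of the class; for further cases it may hold less often.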